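Here is the step on the board, and you begin with exactly what the forecaster saw: `CN(c1nc(C)nc2c1n(CC)cc2)[c:2]1ccc(OC)[cH:9][cH:7]1.[CH3:3]>>[C:2]1(C=CC(OC)=[CH:9][C@H:7]1[CH3:3])N(c1nc(nc2ccn(c21)CC)C)C`. At first sight the forecaster reasoned that the spin of the adduct would sit on C2, C9 and the ring carbon para to C7.

The drawing shows an attack of a small carbon radical at a ring carbon of a six-membered aromatic ring.

Read the drawing with me. C3 is the methyl carbon, and C7-C3 is the one new bond. C2 carries the amino nitrogen, C7 is its ring neighbour, and C9 is bonded to C7 as well as to the carbon bearing the methoxy group. In the product as drawn, C7 bears one hydrogen and C3. There, C2-C7 drops to a single bond, and C7-C9 turns into a single bond too.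

What should all this mean for the barrier? The forecaster argued that the amino nitrogen on C2 could stabilise the developing radical directly. It thought a twist of that nitrogen would limit the overlap. It also reasoned that the pyrimidine ring would draw on the nitrogen lone pair. The methoxy group should contribute little, and the forecaster judged that the nearly neutral methyl radical would feel these effects only slightly. So the forecaster expected an electronic barrier slightly under that of methyl adding to a simple benzene ring.

And the free energy? The forecaster argued that joining two separated species into one would cost translational and rotational entropy, and that this penalty would come on top of the electronic barrier. What about the forming bond? The forecaster pictured an early transition state, and it expected C7-C3 to be long there.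

Now you turn to the calculation. For the energies ahead, energies are gas-phase free energy (1 atm, 298 K, low modes after Grimme), measured from the separated molecules. The source of both energies and geometries is OrbMol v2 (a neural network potential).

How high is the climb? The calculation returns a 17.8 kcal/mol barrier, and the blind guess of 16.0 kcal/mol for the barrier came out 1.8 kcal/mol too low. For the step as a whole, next comes a reaction energy of -7.7 kcal/mol between the isolated, relaxed molecules of the two sides. One starting conformer underlies the barrier.

What happens to the ring bonds at C7? Take the one toward the amino-bearing carbon: the structures show C2-C7 at 1.39 Å at the path's reactant end, a C2-C7 distance of 1.42 Å at the saddle point and a C2-C7 distance of 1.51 Å in the path's last minimum. The other ring bond shows C7-C9 of length 1.39 Å at the start of the path, a C7-C9 distance of 1.41 Å in the transition state and a C7-C9 distance of 1.50 Å at the product end.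

And the new bond itself? For it the computation finds C7-C3 of length 1.54 Å at the path's end. Then comes a C7-C3 distance of 2.21 Å in the transition structure, and the forecast of 2.29 Å for C7-C3 ended up 0.08 Å too long. The potential was built to copy ωB97M-V in def2-TZVPD. The energy of the separated reactants was raised by four tenths of a kcal/mol, a shift fitted to DFT on steps of this kind.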